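Begin at the reactant end of the path, with no bond yet between the two molecules: the diazo compound `CC(=O)C=[N+]=[N-]` and the imine `C/N=C/CC(F)F`. Written out with its reacting atoms labelled, the reaction is `CC(=O)[CH:2]=[N+:8]=[N-:9].C/[N:5]=[CH:4]/CC(F)F>>CC(=O)[C@@H:2]1[N:8]=[N:9][N:5](C)[C@H:4]1CC(F)F`. The step drawn here, read from left to right, is a 1,3-dipolar cycloaddition of a diazo compound to an imine.

Now go through the atoms. In the diazo compound, C2 carries a hydrogen and an acetyl group. C2 is double bonded to N8, and N8 is double bonded to N9, the end of the chain. As drawn, N8 bears the positive formal charge and N9 the negative one. In the imine, C4 is double bonded to N5. N5 carries a methyl group, and C4 carries a hydrogen and a chain of two carbons, a methylene group joined to a carbon with two fluorines.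

Comparing the two sides of the drawing, two bonds form: C2-C4 and N9-N5. In the same step C2-N8 drops to a single bond, and C4-N5 drops to a single bond. The product `CC(=O)[C@@H:2]1[N:8]=[N:9][N:5](C)[C@H:4]1CC(F)F` is a five-membered ring that runs C2, N8, N9, N5, C4, with a double bond between N8 and N9 and no formal charges. The acetyl group stays on C2, the fluorinated chain stays on C4 and the methyl group stays on N5.

All of this comes straight from the drawing. The drawing leaves open how the path runs in energy and where the atoms stand along it. Unless something else is named, an energy here is an electronic energy at B3LYP-D3(BJ)/def2-SVP in the gas phase, and a barrier is counted from the complex of the two partners. By bond order is meant the Wiberg bond order in the IAO basis, by charge the IAO charge.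

The atoms to watch are C2 and C4, and N9 and N5. At 24% of the stretch of the path in which the bonds change the electronic energy at B3LYP-D3(BJ)/def2-SVP in the gas phase is 22.6 kcal/mol above the complex of the two partners, with C2-C4 at 2.27 Å (bond order 0.22), N9-N5 at 2.24 Å (0.17).

Where does the transition state lie? The transition state lies at 40% of the stretch of the path in which the bonds change. How high does the path stand at that point? The calculation gives a barrier of 27.5 kcal/mol in electronic energy above the complex of the two partners at B3LYP-D3(BJ)/def2-SVP in the gas phase. Beside it stands a barrier of 29.1 kcal/mol in electronic energy above the complex of the two partners at ωB97M-V/def2-TZVP//B3LYP-D3(BJ)/def2-SVP in the gas phase. How far have the bond changes come at the transition state? Judged by how far the bond changes have come at the transition state, 41% on average (under 40% early, over 60% late), the transition state is central; the per cent of the stretch says where it lies on the way, which is another measure. Along the path the bonds change in one stage.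

In the optimised transition state the reacting atoms form a ring of five atoms, and the carbonyl group on C2 is s-cis: its oxygen stands on the same side of its bond to C2 as the double bond C2-N8.

Look then at C2-C4 and N9-N5 on the product side of the transition state. At 49% of the stretch of the path in which the bonds change the electronic energy at B3LYP-D3(BJ)/def2-SVP in the gas phase is 25.5 kcal/mol above the complex of the two partners, with C2-C4 at 1.91 Å (bond order 0.65), N9-N5 at 2.00 Å (0.52). The point at 49% of that stretch is not the path's end: its energy stands 37.7 kcal/mol above the minimum at the product end of the path. The step comes out with a reaction energy of -12.2 kcal/mol in electronic energy between the minima at the two ends of the path at B3LYP-D3(BJ)/def2-SVP in the gas phase.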